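A small carbon ring with an isocyano group and a methyl group on the same ring carbon, and a hydroxymethyl group on the next ring carbon along: `C[C:2]1([N+:4]#[C-:8])CC1CO>>C[C:2]1([C:8]#[N:4])CC1CO`. Sorted by what happens to the bonds, this step stands with steps that start from one molecule, from a public data set, recomputed at one level, in which likewise a carbon-carbon bond forms and a carbon-nitrogen bond breaks. In the steps of one class the same bonds change and the same ones share an atom; the members have at most 10 non-hydrogen atoms.

Start at C2, the carbon that carries the isocyano group. It belongs to a three-membered carbon ring and bears no hydrogen: its four bonds go to a methyl group, to two ring neighbours and to N4. One ring neighbour is a methylene carbon. The other is a ring carbon with one hydrogen and the hydroxymethyl group, which places the hydroxyl oxygen three bonds from C2. N4 is bonded to C2 and joined to C8 by a triple bond. As drawn, N4 has a formal positive charge and C8 a formal negative charge, and the molecule is neutral overall. C8 is the terminal atom of the isocyano group and bears nothing beyond N4. Three atoms take part in the bond changes: C2, N4 and C8. Two bonds change, and both have C2 at one end: C2-C8 forms and C2-N4 breaks. One molecule goes in and one comes out, and the two are isomers. The product is the nitrile `C[C:2]1([C:8]#[N:4])CC1CO`: C2 now bears the cyano carbon C8, N4 is the terminal atom, and the formal charges are gone.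

One level throughout, B3LYP-D3(BJ)/def2-SVP, geometries and harmonic frequencies included; 298.15 K, an ideal gas at 1 atm; in this class one molecule passes through the saddle point; each barrier is taken from the minimum at the reactant end of the path. The Gibbs free energy of activation is the electronic barrier plus the changes in zero-point energy and thermal enthalpy, plus the entropy term, which is minus the temperature times the change in entropy. The electronic barrier of this step, 44.2 kcal/mol, becomes 42.6 kcal/mol in free energy: the correction amounts to -1.6 kcal/mol. In the 135 steps counted for this class the median correction is -1.6 kcal/mol, four in five from -3.1 kcal/mol to -0.2 kcal/mol; this step's correction lies inside that range. On a further step of the class take 1.6 kcal/mol off the electronic barrier and keep a margin of 1.5 kcal/mol: that held in at least four of five counted steps. 44.2 kcal/mol less 1.6 kcal/mol leaves 42.6 kcal/mol; computed: 42.6 kcal/mol; the gap, 0.0 kcal/mol, lies inside the margin.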